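The bonds to be made and broken are read off `CS[C:5]([O:2][CH2:8][C:6](c1ccc([N+](=O)[O-])cc1)=[CH2:9])=[S:1]>>CS[C:5](=[O:2])[S:1][CH2:9][C:6](c1ccc([N+](=O)[O-])cc1)=[CH2:8]`: S1-C9 forms and O2-C8 breaks. In the reactant, C5 carries a double bond to S1, a single bond to O2 and a methylsulfanyl group, and O2 is joined through C8 to C6. C6 bears the para-nitrophenyl ring and a double bond to C9. The drawing shows further changes along this chain: C5-O2 rises to a double bond, S1-C5 drops to a single bond, C8-C6 rises to a double bond and C6-C9 drops to a single bond. The nitrophenyl ring stays on C6 and the methylsulfanyl group stays on C5.

As drawn, from left to right, this step is a concerted [3,3] rearrangement of an O-allylic thiono compound to the S-allylic thiolo compound.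

At the saddle point of this step, the reacting atoms S1, C5, O2, C8, C6 and C9 form a ring of six atoms with a boat shape. The saddle point and the minima on both sides were optimised at B3LYP-D3(BJ)/def2-SVP, and each other level in this account is a single point on those geometries. How high is the barrier at the level of the geometries? What do the other levels give for this saddle point, and what reaction energy goes with each?

Unless something else is named, an energy here is an electronic energy at B3LYP-D3(BJ)/def2-SVP in the gas phase, and a barrier is counted from the reactant at its lowest located minimum. In the calculation the step has a 23.8 kcal/mol barrier in electronic energy above the reactant at its lowest located minimum at B3LYP-D3(BJ)/def2-SVP in the gas phase. The first single point assigns this saddle point a 25.5 kcal/mol barrier in electronic energy above the reactant at its lowest located minimum at PBE0-D3(BJ)/def2-TZVP//B3LYP-D3(BJ)/def2-SVP in the gas phase. A further single point yields a 29.6 kcal/mol barrier in electronic energy above the reactant at its lowest located minimum at M06-2X/6-311+G(d,p)//B3LYP-D3(BJ)/def2-SVP in the gas phase. Three single points remain, taken one basis set after another. The opening one of these comes to a 30.1 kcal/mol barrier in electronic energy above the reactant at its lowest located minimum at ωB97X-D/def2-SVP//B3LYP-D3(BJ)/def2-SVP in the gas phase. The second stands at a 29.2 kcal/mol barrier in electronic energy above the reactant at its lowest located minimum at ωB97X-D/def2-TZVP//B3LYP-D3(BJ)/def2-SVP in the gas phase. The third gives a 28.3 kcal/mol barrier in electronic energy above the reactant at its lowest located minimum at ωB97X-D/6-311+G(d,p)//B3LYP-D3(BJ)/def2-SVP in the gas phase.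

Now the reaction energies, with the levels in the same order. The step as drawn starts from a reaction energy of -13.2 kcal/mol in electronic energy between the separate, relaxed molecules of the two sides at B3LYP-D3(BJ)/def2-SVP in the gas phase. The first single point brings a reaction energy of -13.6 kcal/mol in electronic energy between the separate, relaxed molecules of the two sides at PBE0-D3(BJ)/def2-TZVP//B3LYP-D3(BJ)/def2-SVP in the gas phase. Next comes a reaction energy of -12.2 kcal/mol in electronic energy between the separate, relaxed molecules of the two sides at M06-2X/6-311+G(d,p)//B3LYP-D3(BJ)/def2-SVP in the gas phase. The remaining three single points give, in turn, a reaction energy of -12.8 kcal/mol in electronic energy between the separate, relaxed molecules of the two sides at ωB97X-D/def2-SVP//B3LYP-D3(BJ)/def2-SVP in the gas phase. Then stands a reaction energy of -13.8 kcal/mol in electronic energy between the separate, relaxed molecules of the two sides at ωB97X-D/def2-TZVP//B3LYP-D3(BJ)/def2-SVP in the gas phase. The series closes with a reaction energy of -14.3 kcal/mol in electronic energy between the separate, relaxed molecules of the two sides at ωB97X-D/6-311+G(d,p)//B3LYP-D3(BJ)/def2-SVP in the gas phase.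

How far does the barrier at each single point stand from the barrier at the level of the geometries? Going from B3LYP-D3(BJ)/def2-SVP to PBE0-D3(BJ)/def2-TZVP//B3LYP-D3(BJ)/def2-SVP, in electronic energy in the gas phase, raises the barrier, counted from the reactant at its lowest located minimum, by 1.7 kcal/mol. In the same order, going from B3LYP-D3(BJ)/def2-SVP to M06-2X/6-311+G(d,p)//B3LYP-D3(BJ)/def2-SVP, in electronic energy in the gas phase, raises the barrier, counted from the reactant at its lowest located minimum, by 5.8 kcal/mol. Next, going from B3LYP-D3(BJ)/def2-SVP to ωB97X-D/def2-SVP//B3LYP-D3(BJ)/def2-SVP, in electronic energy in the gas phase, raises the barrier, counted from the reactant at its lowest located minimum, by 6.3 kcal/mol. For the following basis set, going from B3LYP-D3(BJ)/def2-SVP to ωB97X-D/def2-TZVP//B3LYP-D3(BJ)/def2-SVP, in electronic energy in the gas phase, raises the barrier, counted from the reactant at its lowest located minimum, by 5.4 kcal/mol. Finally, going from B3LYP-D3(BJ)/def2-SVP to ωB97X-D/6-311+G(d,p)//B3LYP-D3(BJ)/def2-SVP, in electronic energy in the gas phase, raises the barrier, counted from the reactant at its lowest located minimum, by 4.5 kcal/mol.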